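`COC[C:2]1=[CH:4][CH2:7][N:1]=[N:9][C@@H:5]1c1ccccc1>>COC/[C:2]([CH:4]=[CH2:7])=[CH:5]/c1ccccc1.[N:1]#[N:9]`

`CC[C:2]1=[CH:4][CH2:7][N:1]=[N:9][C@@H:5]1c1ccccc1>>CC/[C:2]([CH:4]=[CH2:7])=[CH:5]/c1ccccc1.[N:1]#[N:9]`

One class holds both reactions shown: taken from left to right as drawn, either one is a retro-Diels-Alder loss of dinitrogen from a 3,6-dihydropyridazine to a diene.

Start with what the methoxymethyl member and the ethyl member share. On the left of each stands one molecule: a six-membered ring with two neighbouring nitrogens and a phenyl group on a ring carbon. On the right of each stand two molecules: an open-chain diene that carries the phenyl group, and dinitrogen.

The bond changes are the same in both members. Two bonds break: C7-N1 and C5-N9. With them gone, the ring is open and the two nitrogens, N1 and N9, have left the carbon skeleton. C7-C4 rises to a double bond, and C2-C5 rises to a double bond. C4-C2 drops to a single bond. N9-N1, a double bond on the left, is a triple bond on the right. The carbon chain on the right therefore runs C7, C4, C2, C5, with the phenyl group on C5.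

The one group that is changed stands on C2, on both sides of the arrow. C2 is itself an atom whose bonds change, so the group sits directly on the reacting carbons, between C4 and C5. Each member joins its group to C2 through a methylene. Beyond that methylene, the methoxymethyl member has an oxygen bearing a methyl, and the ethyl member has a methyl carbon. That oxygen lies two bonds from C2.

Which member has the lower, that is the more negative, reaction energy is said only for differences above 1.0 kcal/mol; one definition serves both members: right-hand side less left-hand side, taken between the separate, relaxed molecules of the two sides; gas phase and electronic energy are common to the four reaction energies; the structures of reactants and products were optimised once, at B3LYP-D3(BJ)/def2-SVP, and both levels use them.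

At B3LYP/def2-SVP the reaction energy of the methoxymethyl member is -39.0 kcal/mol and that of the ethyl member -37.9 kcal/mol; the methoxymethyl member's reaction energy is the lower of the two, by 1.1 kcal/mol.

For the reaction energy at B3LYP-D3(BJ)/def2-SVP the calculation returns -32.9 kcal/mol for the methoxymethyl member and -31.8 kcal/mol for the ethyl member: a difference of 1.1 kcal/mol, and the methoxymethyl member lies lower.

The difference, the ethyl member's reaction energy less the methoxymethyl member's, is what a formal exchange would cost or give: the ethyl member's reaction forwards together with the methoxymethyl member's backwards.

On going from B3LYP/def2-SVP to B3LYP-D3(BJ)/def2-SVP the reaction energy of the methoxymethyl member shifts by +6.1 kcal/mol, the one of the ethyl member by +6.1 kcal/mol; the difference is +1.1 kcal/mol both times: unchanged to the tenth.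

In this class, where 315 pairs of 253 reactions are counted, this change of level shifts a reaction energy by 4.3 kcal/mol and the difference within a pair by 0.4 kcal/mol, median sizes; in eight pairs out of ten the difference changes by at most 0.9 kcal/mol; a lower member can be named at B3LYP/def2-SVP in 237 pairs: at B3LYP-D3(BJ)/def2-SVP the same member is lower in 217, the other in none, and the call is too close in 20; the pairs counted for the class include this pair.

For one more pair from the class, no correction is applied: the difference at B3LYP/def2-SVP is taken over at B3LYP-D3(BJ)/def2-SVP, and eight times out of ten that misses by 0.9 kcal/mol or less; the lower member stays the lower in 217 of 237 pairs that can be ranked; for a single reaction energy the median shift is 4.3 kcal/mol: at least twice a difference's 0.4 kcal/mol; the accuracy of either level is not what these counts test.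

The rule holds exactly here: the difference is the same to the tenth at both settings; and the methoxymethyl member keeps the lower reaction energy from B3LYP/def2-SVP to B3LYP-D3(BJ)/def2-SVP.

How often such an estimate holds was counted on some computed cases of the class; for further cases it may hold less often.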